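One ketene, `CC=C=O`, and one aldehyde, `O=CCC1OCCO1`, stand at the start of two rival paths, and the bonds that change are the same on each. The labelled reaction toward the trans lactone is `C[CH:8]=[C:4]=O.C1COC(C[CH:7]=[O:1])O1>>C[C@@H:8]1[C:4](=O)[O:1][C@H:7]1CC1OCCO1`, and the one toward the cis lactone is `C[CH:8]=[C:4]=O.C1COC(C[CH:7]=[O:1])O1>>C[C@@H:8]1[C:4](=O)[O:1][C@@H:7]1CC1OCCO1`. In the same step, C8, the ketene carbon that bears the methyl group, meets the aldehyde carbon C7, and the central ketene carbon C4 meets the aldehyde oxygen O1. C8-C7 and C4-O1 are the new bonds, C8-C4 drops to a single bond, and C7-O1 drops to a single bond. Each product carries a four-membered lactone ring. Going round that ring, the atoms run C8, C4, O1, C7 and back to C8. The methyl group stays on C8, and the methylene carbon that carries the cyclic acetal stays on C7. The lactone carbonyl oxygen on C4 is the oxygen of the ketene. What separates the two products is configuration: as drawn, C8 is written alike in both, and C7 is written with the opposite sense. The paths therefore go by the names of their products, trans lactone and cis lactone.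

Three questions are open. How far have the two new bonds come at each transition state? How high is each barrier? And in what respects do the two saddle points differ from one another?

To speak of how far a bond has come, one convention is needed: bond orders are Wiberg bond orders in the IAO basis, at B3LYP-D3(BJ)/def2-SVP. Take the trans lactone path. Its optimised saddle point has lengths of 2.37 Å for C8-C7 and 1.74 Å for C4-O1 at the transition state of the trans lactone path. As for progress, on average the two forming bonds stand at 38% of their change in bond order. The cis lactone path comes to a saddle point of its own, with lengths of 2.28 Å for C8-C7 and 1.83 Å for C4-O1 at the transition state of the cis lactone path. For this structure, on average the two forming bonds stand at 35% of their change in bond order. On the place of these two structures along the reaction, the transition state is early in both paths.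

Now the heights of the two saddle points. For all that comes next, the level is ωB97M-V/def2-TZVP//B3LYP-D3(BJ)/def2-SVP in the gas phase and the energies are given in electronic energy, unless something else is named; a barrier is counted from the separated molecules. Side by side, going from the cis lactone path to the trans lactone path lowers the barrier in electronic energy above the separated molecules at ωB97M-V/def2-TZVP//B3LYP-D3(BJ)/def2-SVP in the gas phase by 1.3 kcal/mol, from 23.1 kcal/mol to 21.8 kcal/mol. On these barriers, the trans lactone path is favoured over the cis lactone path, of the paths computed. A second pair of barriers comes from the energies of the geometry optimisations themselves: the barrier in electronic energy above the separated molecules at B3LYP-D3(BJ)/def2-SVP in the gas phase on the trans lactone path, 16.8 kcal/mol, is lower than that on the cis lactone path, 19.2 kcal/mol.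

What of the two products? In the calculation, the reaction energy in electronic energy between the separate, relaxed molecules of the two sides at ωB97M-V/def2-TZVP//B3LYP-D3(BJ)/def2-SVP in the gas phase on the cis lactone path, -35.5 kcal/mol, and that on the trans lactone path, -35.5 kcal/mol, are about the same.

The remaining question concerns the two saddle points, taken one bond at a time. For the carbon-carbon bond in the making, C8-C7 at the transition state of the trans lactone path, 2.37 Å, is longer than that bond at the transition state of the cis lactone path, 2.28 Å. For the carbon-oxygen bond in the making, C4-O1 at the transition state of the trans lactone path, 1.74 Å, is shorter than that bond at the transition state of the cis lactone path, 1.83 Å. How far have the two forming bonds come on average? Here the mean share of their change in bond order that the two forming bonds have made at the transition state of the cis lactone path, 35%, and that at the transition state of the trans lactone path, 38%, are about the same. And how evenly do the two bonds move within each structure? On that measure, the synchronicity at the transition state of the cis lactone path, 0.91, is larger than that at the transition state of the trans lactone path, 0.81.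

Does the C4-O1 distance at the transition state go along with the barrier in this pair?

In this pair the lower barrier in electronic energy above the separated molecules at ωB97M-V/def2-TZVP//B3LYP-D3(BJ)/def2-SVP in the gas phase goes with the shorter C4-O1 distance at the transition state.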